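How far along its path does the saddle point of this step lie, and where does that put it among steps of its kind?

Begin with the ring in which the bonds change, and read it off the reaction as drawn, `CS[C:1](=[S:7])[O:3][C@H:9](C(C)(C)C)[CH2:2][N+](=O)[O-]>>CS[C:1]([SH:7])=[O:3].CC(C)(C)/[CH:9]=[CH:2]/[N+](=O)[O-]`. At the saddle point the reacting atoms form a ring of six atoms: going round it, H2, S7, C1, O3, C9 and C2. As drawn, from left to right, this step is a Chugaev elimination.

Now take the reactant, `CS[C:1](=[S:7])[O:3][C@@H:9]([CH2:2][N+](=O)[O-])C(C)(C)C`, atom by atom. C1 carries a methylthio group, a double bond to S7 and a single bond to O3. O3 links C1 to C9. C9 is a stereocentre: it bears one hydrogen and a tert-butyl group, and it is joined to C2. C2 is a methylene carbon that bears the nitro group, and H2 is one of its two hydrogens.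

Next, the two products. The first, `CS[C:1](=[O:3])[SH:7]`, keeps the methylthio group on C1. In it O3 is doubly bonded to C1, while S7 is singly bonded to C1 and carries the former H2. The second, `CC(C)(C)/[CH:9]=[CH:2]/[N+](=O)[O-]`, is an alkene. C9 keeps its tert-butyl group and its hydrogen, C2 keeps the nitro group and its remaining hydrogen, and the double bond between these two carbons is drawn trans.

With both ends in view, you can follow the changes round the six atoms. The H2-S7 bond forms. The H2-C2 bond breaks, and the C9-O3 bond breaks. That makes one new bond and two lost ones. C2-C9 rises to a double bond, O3-C1 rises to a double bond, and C1-S7 drops to a single bond. So H2 passes from carbon to sulfur, and the one molecule comes apart into two. The groups at the reacting atoms stay where they are drawn: the methylthio group on C1, the tert-butyl group on C9 and the nitro group on C2.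

Energies are electronic, at B3LYP-D3(BJ)/def2-SVP in the gas phase, counted from the minimum at the reactant end of the path; how far a bond has come means the share made of its change in Wiberg bond order between the path's two ends. 25.7 kcal/mol is the barrier, -3.0 kcal/mol the reaction energy. The saddle point has H2-S7 at 1.69 Å (bond order 0.42), H2-C2 at 1.31 Å (bond order 0.49) and C9-O3 at 2.03 Å (bond order 0.33). There the three forming and breaking bonds have come 50% of their way on the mean; in its class, 42 steps computed alike, the median is 45% and eight of ten lie between 40% and 50%: this step lies at the upper edge of that span. Halved at the median of their reaction energies, +2.6 kcal/mol, these steps show a median of 41% at the saddle points of the half with the lower reaction energies and of 48% in the other half: in this class the bonds have come less far at the saddle points of the steps with the lower reaction energies; this step is of the half with the lower reaction energies. Over 87 classes computed alike the classes' saddle points lie at a median of 27% in the most downhill third of the classes, by their median reaction energies (-107.9 kcal/mol to -31.5 kcal/mol), of 39% in the middle third and of 51% in the third at the uphill end (-9.5 kcal/mol to +39.7 kcal/mol); this step's class, at +2.6 kcal/mol, stands in the last third; for related steps textbooks know this direction, the more downhill the earlier the saddle point, as the Hammond postulate.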